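How high is the barrier when chloroketene adds to methyl glyoxylate, and how much does that number differ from one level of theory to another?

Let's start with the drawings. In `O=[C:6]=[CH:2]Cl`, C2 carries a chlorine and a hydrogen and is double-bonded to C6, the central ketene carbon, which also has a double bond to its own oxygen. In `COC(=O)[CH:8]=[O:4]`, the aldehyde carbon C8 carries a hydrogen and stands next to the ester group, and O4 is double-bonded to C8.

Now join the two molecules. C2-C8 forms as a new bond, and C6-O4 forms as a new bond. C2-C6 drops to a single bond, and C8-O4 drops to a single bond. The product `COC(=O)[C@H:8]1[O:4][C:6](=O)[C@@H:2]1Cl` has a four-membered ring of C2, C6, O4 and C8, with the chlorine on C2 and the ester group on C8.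

The saddle point of this step has the ester carbonyl group turned s-trans to the reacting C8-O4 double bond. It and the minima on both sides were optimised at B3LYP-D3(BJ)/def2-SVP, and every other level here is a single point on those geometries. What barrier does each level give for this saddle point? What reaction energy does each give? And how far does each single-point barrier stand from the barrier at the geometry's own level?

The level is B3LYP-D3(BJ)/def2-SVP in the gas phase and the energies are given in electronic energy, unless something else is named; a barrier is counted from the separated molecules. We begin with the level of the geometries: the step has an 11.2 kcal/mol barrier in electronic energy above the separated molecules at B3LYP-D3(BJ)/def2-SVP in the gas phase. Next comes a 15.1 kcal/mol barrier in electronic energy above the separated molecules at M06-2X/6-31G(d)//B3LYP-D3(BJ)/def2-SVP in the gas phase. The remaining single point, on the same structures, yields a 17.7 kcal/mol barrier in electronic energy above the separated molecules at M06-2X/6-311+G(d,p)//B3LYP-D3(BJ)/def2-SVP in the gas phase.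

Now the reaction energies, in the same order. The step comes with a reaction energy in electronic energy between the separate, relaxed molecules of the two sides at B3LYP-D3(BJ)/def2-SVP in the gas phase that comes to -39.8 kcal/mol. Next stands a reaction energy in electronic energy between the separate, relaxed molecules of the two sides at M06-2X/6-31G(d)//B3LYP-D3(BJ)/def2-SVP in the gas phase that comes to -44.4 kcal/mol. The remaining single point brings a reaction energy in electronic energy between the separate, relaxed molecules of the two sides at M06-2X/6-311+G(d,p)//B3LYP-D3(BJ)/def2-SVP in the gas phase that comes to -39.8 kcal/mol.

Finally, what separates each single-point barrier from the barrier at the geometry's own level? Set against B3LYP-D3(BJ)/def2-SVP, M06-2X/6-31G(d)//B3LYP-D3(BJ)/def2-SVP raises the barrier, counted from the separated molecules, by 3.9 kcal/mol, both in electronic energy in the gas phase. And for the remaining single point, set against B3LYP-D3(BJ)/def2-SVP, M06-2X/6-311+G(d,p)//B3LYP-D3(BJ)/def2-SVP raises the barrier, counted from the separated molecules, by 6.5 kcal/mol, both in electronic energy in the gas phase.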